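The ring of atoms in which the bonds change has five members at the saddle point, and the reaction as drawn names them: `CC(=O)[C:9]#[N+:1][O-:5].CC(C)[C:8]#[CH:4]>>CC(=O)[c:9]1[n:1][o:5][c:8](C(C)C)[cH:4]1`. On the left stands a nitrile oxide with an acetyl group on C9. C9 is triple-bonded to N1, and N1 carries O5, with a formal plus charge on N1 and a formal minus charge on O5. The other partner is an alkyne with an isopropyl group on C8 and a hydrogen on C4. On the right stands an isoxazole, whose drawn ring holds three atoms from the nitrile oxide and two from the alkyne.

So what has to happen? Read the two ends of the chain against the two alkyne carbons. The product has C9 joined to C4, so the carbon end of the chain meets the alkyne carbon that bears the hydrogen. The product has O5 joined to C8, so the oxygen end meets the carbon that bears the isopropyl group. Two bonds form: C9-C4 and O5-C8. C9-N1 drops to a double bond in the ring as drawn, and C4-C8 drops to a double bond as well. N1-O5 is drawn as a single bond on both sides. The formal charges on N1 and O5 are gone in the product, the acetyl group stays on C9, and the isopropyl group stays on C8. No atom leaves, and all of these changes belong to one step. How high is the pass on the way to this ring?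

Each number in a solvent rests on single points at the gas-phase geometries, in electronic energy at B3LYP-D3(BJ)/def2-SVP, and is set against the gas phase; the barrier is counted from the complex of the two partners; up to 0.5 kcal/mol counts as about the same. The calculation gives a barrier of 10.9 kcal/mol in the gas phase. For acetonitrile, the conductor-like model raises the barrier by 0.9 kcal/mol; SMD raises it by 1.3 kcal/mol. For toluene, the conductor-like model raises the barrier by 0.5 kcal/mol; SMD raises it by 0.8 kcal/mol: the first counts as about the same as in the gas phase. Between the two solvents in the conductor-like model the barrier differs by 0.4 kcal/mol, which counts as about the same. Charges are IAO charges. The labelled atoms are, as drawn, C9, N1 and O5 of the nitrile oxide and C8 and C4 of the alkyne, and the bonds that change at them are C9-C4, O5-C8, N1-O5, C9-N1 and C4-C8. The labelled atoms bear 0.21 e less charge, whatever its sign, at the transition state than at the reactant end of the path. In every 100 steps computed alike whose labelled atoms bear over 0.10 e less charge, signs aside, at the transition state, acetonitrile in the conductor-like model lowers the barrier in 31, raises it in 33 and leaves it about the same in 36: this step belongs to the 33 with the higher barrier; in SMD acetonitrile raises this step's barrier.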